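The cyclopropyl member is `CC(=O)[N-:4]/[N+:8](C)=[N:6]/C1CC1.C[CH:2]=[CH2:1]>>CC(=O)[N:4]1[N:8](C)[N:6](C2CC2)[C@@H:2](C)[CH2:1]1`, and the trifluoromethyl member is `CC(=O)[N-:4]/[N+:8](C)=[N:6]/C(F)(F)F.C[CH:2]=[CH2:1]>>CC(=O)[N:4]1[N:8](C)[N:6](C(F)(F)F)[C@@H:2](C)[CH2:1]1`.

The pair shown is made of two reactions of a single class: from left to right as drawn, a 1,3-dipolar cycloaddition of an azimine to an alkene each time.

Both members have the same alkene on the left-hand side, propene, with its methyl group on C2 and C1 as the bare methylene end. Both also have an open chain of three nitrogens, N4, N8 and N6, with an acetyl group on N4 and a methyl group on N8. N4 has a formal negative charge, N8 a formal positive charge, and N8 and N6 are joined by a double bond. These two molecules make up the left-hand side of each reaction. The right-hand side is one neutral molecule with a five-membered ring of N4, N8, N6, C2 and C1. It has two bonds that the left-hand side lacks: N6-C2 forms and N4-C1 forms. N6-N8 drops to a single bond, C2-C1 drops to a single bond, and the two formal charges are gone. The one group changed between the members is the substituent on N6: a cyclopropyl group in the cyclopropyl member, a trifluoromethyl group in the trifluoromethyl member. On both sides of each reaction it sits directly on N6, an atom whose bonds change.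

The four reaction energies are electronic energies, computed at B3LYP-D3(BJ)/def2-SVP; right-hand side less left-hand side, taken between the separate, relaxed molecules of the two sides: that is either member's reaction energy; which member has the lower, that is the more negative, reaction energy is said only for differences above 1.0 kcal/mol; reactants and products keep their gas-phase structures, and the solvent model is applied to these in a single-point calculation.

In the gas phase the reaction energy of the cyclopropyl member is -47.6 kcal/mol and that of the trifluoromethyl member -53.8 kcal/mol, so that the trifluoromethyl member lies 6.2 kcal/mol lower.

In a conductor-like polarizable continuum model of toluene, -45.0 kcal/mol is computed as the reaction energy of the cyclopropyl member, -52.4 kcal/mol as that of the trifluoromethyl member; the trifluoromethyl member's reaction energy is the lower of the two, by 7.4 kcal/mol.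

On paper, the trifluoromethyl member's reaction forwards and the cyclopropyl member's backwards add up to an exchange, whose energy is the trifluoromethyl member's reaction energy less the cyclopropyl member's.

The shifts from the gas phase to the conductor-like model of toluene are +2.6 kcal/mol (the cyclopropyl member) and +1.4 kcal/mol (the trifluoromethyl member); the difference between the two changes by 1.2 kcal/mol, from -6.2 kcal/mol to -7.4 kcal/mol.

For this class the count runs over 289 pairs, which draw on 214 reactions: signs aside, the median is 3.3 kcal/mol for a reaction energy's shift and 0.5 kcal/mol for a difference's change, and 0.9 kcal/mol bounds the change in eight pairs out of ten; for the 224 pairs that can be ranked in the gas phase, the ranking in the conductor-like model of toluene is the same in 207, reversed in none and too close to call in 17; that count includes this pair.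

On a further pair from this class, estimate the difference in the conductor-like model of toluene by the one in the gas phase; eight times out of ten the two lie within 0.9 kcal/mol; of the 224 ranked pairs the ranking survives in 207; single reaction energies are shifted at least twice as much, 3.3 kcal/mol against 0.5 kcal/mol in the median; what is measured is the change of medium, not the error of the continuum model.

Held against that rule, this pair's difference changes by 1.2 kcal/mol, outside the rule's 0.9 kcal/mol; the trifluoromethyl member stays the lower member, in the gas phase and in the conductor-like model of toluene.

How often such an estimate holds was counted on some computed cases of the class; for further cases it may hold less often.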